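`C/[N:1]=[N+:4](\C)[N-:3]c1ccccc1F.Cl[C:7]#[CH:6]>>C[N:1]1[N:4](C)[N:3](c2ccccc2F)[CH:6]=[C:7]1Cl`

`C/[N:1]=[N+:4](\C)[N-:3]C(=O)C(F)(F)F.Cl[C:7]#[CH:6]>>C[N:1]1[N:4](C)[N:3](C(=O)C(F)(F)F)[CH:6]=[C:7]1Cl`

The two reactions drawn here belong to one class: read from left to right, each is a 1,3-dipolar cycloaddition of an azimine to an alkyne.

The two structures differ at one place: the group on N3. In the 2-fluorophenyl member N3 bears a benzene ring, bonded through a ring carbon, with a fluorine on the neighbouring ring carbon. In the trifluoroacetyl member N3 bears a carbonyl carbon, and that carbon carries a doubly bonded oxygen and a trifluoromethyl group. Everything else in the two drawings is identical. The azimine is a chain of three nitrogens, N1, N4 and N3. N1 bears a methyl group and is double-bonded to N4; N4 bears the second methyl group and a formal positive charge; N3 is singly bonded to N4 and has a formal negative charge. The alkyne partner is a two-carbon unit: C7 bears a chlorine, C6 bears a hydrogen, and a triple bond joins them. In both members N1-C7 and N3-C6 form, N1-N4 drops to a single bond, and C7-C6 drops to a double bond. No atom is lost and no link between atoms is cut. The changed group sits directly on N3, one of the two atoms of the azimine that take up a new bond. Each product is a neutral five-membered ring. Its ring atoms run N1, N4, N3, C6, C7 and back to N1, with the chlorine on C7, the hydrogen on C6, a methyl group on each of N1 and N4, and the 2-fluorophenyl or trifluoroacetyl group on N3.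

Two barriers that lie 1.0 kcal/mol or less apart count as too close to call; one set of geometries, from B3LYP-D3(BJ)/def2-SVP, serves both levels; the numbers compared are electronic energies in the gas phase; either member's barrier starts from the separated molecules.

The 2-fluorophenyl member comes to a barrier of 21.5 kcal/mol at M06-2X/def2-TZVP, the trifluoroacetyl member to one of 14.2 kcal/mol: the two lie 7.3 kcal/mol apart, and the trifluoroacetyl member has the lower barrier.

At ωB97M-V/def2-TZVP the barrier is 21.3 kcal/mol for the 2-fluorophenyl member and 12.5 kcal/mol for the trifluoroacetyl member; the trifluoroacetyl member's is the lower by 8.8 kcal/mol.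

Set against M06-2X/def2-TZVP, ωB97M-V/def2-TZVP moves the 2-fluorophenyl member's barrier by -0.2 kcal/mol and the trifluoroacetyl member's by -1.7 kcal/mol; with its sign, as the trifluoroacetyl member's barrier less the 2-fluorophenyl member's, the gap reads -7.3 kcal/mol and then -8.8 kcal/mol: a move of 1.5 kcal/mol.

For the 570 pairs counted in this class, which 377 reactions make up, a single barrier moves by a median of 1.0 kcal/mol, the gap of a pair by a median of 0.4 kcal/mol, signs left aside; eight of ten gaps stay within 0.8 kcal/mol; the order that is called at M06-2X/def2-TZVP, in 402 pairs, stands at ωB97M-V/def2-TZVP in 358, is turned round in none and is too close to call in 44; this pair is one of those counted.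

Turning to a further pair of the class, the gap at ωB97M-V/def2-TZVP is usually found within 0.8 kcal/mol of the gap at M06-2X/def2-TZVP; a single barrier is another matter: its median move, 1.0 kcal/mol, is at least twice the gap's, 0.4 kcal/mol; how true either level is lies outside these numbers.

This pair's own move of the gap, 1.5 kcal/mol, lies beyond the 0.8 kcal/mol that covers eight cases of ten; the trifluoroacetyl member has the lower barrier at M06-2X/def2-TZVP and at ωB97M-V/def2-TZVP alike: the order holds.

How often such an estimate holds was counted on some computed cases of the class; for further cases it may hold less often.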